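In the step `C/[N+:4]([CH2-:9])=[CH:1]/[C:5](C)=O.COB(OC)[C:2]#[CH:8]>>COB(OC)[C:2]1=[CH:8][C@@H:1]([C:5](C)=O)[N:4](C)[CH2:9]1`, an acetyl group sits on the reacting carbon C1 and a dimethoxyboryl group sits on the reacting carbon C2. The step drawn here, read from left to right, is a 1,3-dipolar cycloaddition of an azomethine ylide to an alkyne. The ylide `[CH2-:9]/[N+:4](C)=[CH:1]\[C:5](C)=O` is a chain of three atoms, C1, N4 and C9: N4 carries a methyl group and the formal positive charge, a double bond joins it to C1, and C9 is a methylene end with the formal negative charge. C1 bears one hydrogen beside the acetyl group, whose carbonyl carbon is C5. The alkyne `[CH:8]#[C:2]B(OC)OC` is terminal: C8 bears one hydrogen, and C2 is bonded to boron, which carries two methoxy groups. The product `COB(OC)[C:2]1=[CH:8][C@@H:1]([C:5](C)=O)[N:4](C)[CH2:9]1` contains a five-membered ring of C1, C8, C2, C9 and N4. Two bonds are new, C1-C8 and C9-C2, and no bond breaks. C8-C2, triple in the alkyne, is a double bond in the ring. The double bond at N4 is lost: in the product N4 has three single bonds and no formal charge, and C9 has no formal charge either. C1, now bonded to four different groups, is a stereocentre drawn with one configuration. The energies are electronic, in the gas phase; by reaction energy is meant the difference between the separate, relaxed molecules of the two sides; both levels are run on one set of geometries, from B3LYP-D3(BJ)/def2-SVP. The reaction energy of this step is -63.4 kcal/mol at B3LYP-D3(BJ)/def2-SVP, -56.2 kcal/mol at B3LYP-D3(BJ)/def2-TZVP: the reaction energy shifts by +7.2 kcal/mol. Among the 482 steps counted for this class, shifts run from +5.8 kcal/mol to +8.2 kcal/mol in eight cases of ten, with a median of +7.2 kcal/mol; among those counted, this step lies inside that span. Given a further step of the class, add 7.2 kcal/mol to its reaction energy at B3LYP-D3(BJ)/def2-SVP to estimate the one at B3LYP-D3(BJ)/def2-TZVP, give or take 1.4 kcal/mol (how far the span above reaches from its median); the margin is on the shift between the two levels alone, not on how accurate either level is. On this step -63.4 kcal/mol plus 7.2 kcal/mol gives -56.2 kcal/mol, which is the value computed at B3LYP-D3(BJ)/def2-TZVP to the tenth.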